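For the step `O=C(c1cc(NC(=O)Nc2cc(ccc2)C2=NCCN2)cc(N(C(=O)Nc2cc(C3NCCN=3)ccc2)C[CH:3]=[CH2:8])[c:7]1)NC>>c1c2[c:7](c(C(NC)=O)cc1NC(Nc1cccc(C3=NCCN3)c1)=O)[CH2:8][CH:3]CN2C(=O)Nc1cccc(c1)C1NCCN=1`, which bonds change, how long are they at the transition state, how high does the barrier lie, and what is the reaction energy?

C7 is the ring carbon that carries the unpaired electron. One of its ring neighbours bears the methylamide group. The other bears the nitrogen that holds both the allyl group and a urea carbonyl. A second urea group stands para to C7. In the allyl group, C3 is bonded to the methylene next to that nitrogen, and C8 is the terminal methylene, which bears only hydrogens besides its bond to C3. In kind, the step is a six-membered ring closure by an aryl radical onto an allyl group.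

One bond forms, C8-C7, and C8-C3 falls to a single bond. As drawn, the unpaired electron then stands on C3.

How long is the double bond in the reactant? The reactant has C8-C3 of length 1.33 Å at the reactant end of the path. What do the two changing bonds look like at the transition state? The saddle point shows C8-C7 of length 2.28 Å in the transition state and C8-C3 at 1.35 Å at the saddle point. And in the closed ring? The two bonds there come out as C8-C7 at 1.51 Å at the path's end and C8-C3 at 1.49 Å in the path's last minimum.

Now the energies. The origin of coordinates and energies is a neural network potential, OrbMol v2. For all that comes next, energies are gas-phase electronic energy, counted from the minimum on the reactant side. How high is the climb to the transition state? The ring closure has a barrier that comes to 5.4 kcal/mol. And what separates reactant and product? The computation finds a reaction energy of -33.9 kcal/mol from the first minimum to the last. The path started from a single starting conformer. The potential aims to copy ωB97M-V/def2-TZVPD.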